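Groups at the reacting atoms, straight off the drawing: `C/[N:3]=[C:9](\C)[O:4][C:5](=O)c1ccc(Cl)cc1>>C[N:3]([C:9](C)=[O:4])[C:5](=O)c1ccc(Cl)cc1`. The step drawn here, read from left to right, is a Mumm rearrangement.

Reactant first. N3 carries a methyl group and a double bond to C9. C9 bears a second methyl group and a single bond to O4. O4 links on to C5, the carbonyl carbon of a para-chlorobenzoyl group, which puts three neighbours on C5: its carbonyl oxygen, the ring carbon and O4. Reactant and product are isomers, the same atoms connected differently. The product is an imide, with N3 bearing three carbons: its methyl group, C9 and C5. C9 is now the carbonyl carbon of an acetyl group, and O4 is its carbonyl oxygen. N3-C5 forms and O4-C5 breaks, so C5 passes from O4 to N3. C9-O4 rises to a double bond. C9-N3 drops to a single bond.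

The structures are the gas-phase ones throughout, and a solvent model is laid on them in single-point calculations; the barriers told here are electronic energies, all at B3LYP-D3(BJ)/def2-SVP; each barrier stands above the reactant at its lowest located minimum. For this step a barrier of 19.2 kcal/mol in a conductor-like polarizable continuum model of acetonitrile stands beside one of 18.7 kcal/mol in the SMD (solvation model based on density) continuum model of acetonitrile; that makes a shift of -0.5 kcal/mol. Looking at all 155 counted steps of this class, the barrier shifts by a median of -0.5 kcal/mol, in eight of ten steps by -0.8 kcal/mol to -0.3 kcal/mol; this step, itself counted, lies within that span. Where a further step of this class comes in, the estimate of the barrier in the SMD model of acetonitrile is the value in the conductor-like model of acetonitrile less 0.5 kcal/mol, plus or minus 0.3 kcal/mol (so far does the span reach from its median); what the margin covers is the shift's spread among the counted steps, not a model's error; with 0.3 kcal/mol of margin on 0.5 kcal/mol, eight cases of ten share the sign of the shift, while its size runs from -0.8 kcal/mol to -0.3 kcal/mol. For the step at hand, 19.2 kcal/mol less 0.5 kcal/mol gives 18.7 kcal/mol, the very value computed in the SMD model of acetonitrile, to the tenth; without the 0.5 kcal/mol of the rule the gap is 0.5 kcal/mol.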